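Which bonds change in the step `C[S@:1]([CH2:6][CH:9]=[CH2:4])=[N:7]C(=O)c1ccccc1>>C[S:1][N:7](C(=O)c1ccccc1)[CH2:4][CH:9]=[CH2:6]`, and what barrier does it carry? S1 bears a methyl group, the allyl chain through its methylene carbon C6, and a double bond to N7, and it is a stereocentre as drawn; N7 bears a benzoyl group through the carbonyl carbon. As drawn, from left to right, this step is a [2,3] rearrangement of an allyl sulfilimine to an N-allyl sulfenamide. Along the chain, C6 is bonded to C9, which bears one hydrogen, and C9 is double-bonded to the terminal methylene carbon C4. The step breaks C6-S1 and forms C4-N7. C4-C9 drops to a single bond, and C9-C6 rises to a double bond. The sulfur-nitrogen bond, drawn double in the reactant, is drawn single in the product `[CH2:6]=[CH:9][CH2:4][N:7]([S:1]C)C(=O)c1ccccc1`. There N7 bears the benzoyl group, S1 and the allyl chain through C4; C6 is the new terminal methylene carbon; and S1, bearing the methyl group and N7, is a stereocentre no longer. Both barriers are electronic energies in the gas phase, counted from the reactant at its lowest located minimum, on geometries from B3LYP-D3(BJ)/def2-SVP. +10.8 kcal/mol: by so much this step's barrier moves from B3LYP-D3(BJ)/def2-SVP, 13.9 kcal/mol, to ωB97M-V/def2-TZVP, 24.7 kcal/mol. Computed alike, 70 steps of its class show a median move of +10.6 kcal/mol; between +9.0 kcal/mol and +12.0 kcal/mol fall eight of ten moves: this step lies inside that span. On a next step computed alike the B3LYP-D3(BJ)/def2-SVP barrier and the class's median together estimate the barrier that ωB97M-V/def2-TZVP would give, allowance 1.6 kcal/mol: for eight of ten or more of the counted steps the allowance was enough. This step's own barriers, 13.9 kcal/mol at B3LYP-D3(BJ)/def2-SVP and 24.7 kcal/mol at ωB97M-V/def2-TZVP, differ by 10.8 kcal/mol; with the median added the sum reads 24.5 kcal/mol and misses by 0.2 kcal/mol: within the allowance. The 70 steps counted include this step.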